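As drawn, the diene `[CH2:7]=[CH:3]/[CH:4]=[CH:5]/Cl` carries a chlorine atom on C5, while its other end, C7, is an unsubstituted methylene. In `[CH2:2]=[C:9](F)C(=O)OC` the carbon C9 bears both a fluorine atom and the methyl ester group, and C2 is again a plain methylene. Two bonds form, C7-C2 and C5-C9, and they close a cyclohexene, `COC(=O)[C@@:9]1(F)[CH2:2][CH2:7][CH:3]=[CH:4][C@H:5]1Cl`, in which chlorine, fluorine and ester sit on neighbouring ring carbons. C3-C4 rises to a double bond, while C3-C7, C4-C5 and C2-C9 drop to single bonds. At the transition state the reacting atoms form a ring of six atoms, with the diene s-cis and the approach endo.

The forecaster reasoned that the ester would pull electron density from the alkene and so ease the approach. It reasoned that the fluorine should help little, and that the three substituents meeting at one of the new bonds would cost something. The barrier was therefore expected to lie somewhat above that of an unsubstituted pair. For the reaction energy the forecaster argued that trading double bonds for single bonds in an unstressed ring should release much energy. The forecaster thought that the gathered substituents and the lost conjugation of the ester with the alkene would trim that release.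

A convention comes before any value: unless something else is named, an energy here is an electronic energy at ωB97M-V/def2-TZVP on geometries from B3LYP-D3(BJ)/def2-SVP in the gas phase, and a barrier is counted from the separated molecules. For this saddle point the calculation finds an 18.6 kcal/mol barrier in electronic energy above the separated molecules at ωB97M-V/def2-TZVP//B3LYP-D3(BJ)/def2-SVP in the gas phase. The blind forecast of 19.5 kcal/mol for the barrier in electronic energy above the separated molecules at ωB97M-V/def2-TZVP//B3LYP-D3(BJ)/def2-SVP in the gas phase came out 0.9 kcal/mol too high, which counts as a hit. On the energy of the whole step, the blind forecast of -33.0 kcal/mol for the reaction energy in electronic energy between the separate, relaxed molecules of the two sides at ωB97M-V/def2-TZVP//B3LYP-D3(BJ)/def2-SVP in the gas phase came out 15.7 kcal/mol too high.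

The starting point of the count can also be the complex of diene and fluoroacrylate, and the result is then a 21.1 kcal/mol barrier in electronic energy above the complex of the two partners at ωB97M-V/def2-TZVP//B3LYP-D3(BJ)/def2-SVP in the gas phase.

Next comes the level of theory: keeping the structures of the saddle point and of the minima on both sides as B3LYP-D3(BJ)/def2-SVP gave them, the barrier in electronic energy above the separated molecules in the gas phase is 10.2 kcal/mol at B3LYP-D3(BJ)/def2-SVP, 14.0 kcal/mol at M06-2X/6-31G(d), 17.4 kcal/mol at M06-2X/def2-TZVP, 19.6 kcal/mol at ωB97X-D/def2-TZVP and 18.6 kcal/mol at ωB97M-V/def2-TZVP. Against the level of the geometries themselves, in electronic energy in the gas phase, the change from B3LYP-D3(BJ)/def2-SVP to ωB97X-D/def2-TZVP//B3LYP-D3(BJ)/def2-SVP raises the barrier, counted from the separated molecules, by 9.5 kcal/mol.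

The continuum models of solvent come at the end. For acetonitrile, going from the gas phase to the SMD (solvation model based on density) continuum model of acetonitrile at B3LYP-D3(BJ)/def2-SVP, in electronic energy, lowers the barrier, counted from the separated molecules, by 1.1 kcal/mol. For toluene, going from the gas phase to the SMD (solvation model based on density) continuum model of toluene at B3LYP-D3(BJ)/def2-SVP, in electronic energy, moves the barrier, counted from the separated molecules, by 0.5 kcal/mol, which counts as about the same.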